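I start with the bonds in `C1C[N+:9]([O-:5])=[CH:6]C1.CC(C)OC[C:1]#[CH:3]>>CC(C)OC[C:1]1=[CH:3][O:5][N:9]2CCC[C@H:6]21`. C6-C1 forms and O5-C3 forms. That makes two new bonds, and the drawing marks none as broken outright. C6-N9 drops to a single bond. C1-C3 is a triple bond on the left and a double bond on the right. O5 is bonded to N9 and bears the formal negative charge, and N9 bears the formal positive charge. C1 carries the ether chain, and C3 carries one hydrogen. O5 therefore ends up on the terminal carbon of the alkyne, and C6 on the inner one.

The step drawn here, read from left to right, is a 1,3-dipolar cycloaddition of a nitrone to an alkyne.

At the saddle point the reacting atoms form a ring of five atoms. That saddle point and the minima on both sides were optimised at B3LYP-D3(BJ)/def2-SVP. Every other level I use is a single point on those geometries. I have three questions. How high is the saddle point? What does each of the other levels give for it? How large is each shift against the geometry's own level? I take them in that order.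

Unless something else is named, barriers are counted from the separated molecules and given in electronic energy, in the gas phase, at B3LYP-D3(BJ)/def2-SVP. The calculation gives a 5.8 kcal/mol barrier in electronic energy above the separated molecules at B3LYP-D3(BJ)/def2-SVP in the gas phase.

Next I take the two levels that share the basis set of the geometry. The first yields a 14.6 kcal/mol barrier in electronic energy above the separated molecules at B3LYP/def2-SVP//B3LYP-D3(BJ)/def2-SVP in the gas phase. The second yields a 4.6 kcal/mol barrier in electronic energy above the separated molecules at PBE0-D3(BJ)/def2-SVP//B3LYP-D3(BJ)/def2-SVP in the gas phase.

Now I move to the other basis sets. One single point has a 10.7 kcal/mol barrier in electronic energy above the separated molecules at M06-2X/6-311+G(d,p)//B3LYP-D3(BJ)/def2-SVP in the gas phase. Two levels remain, and they share one basis set. I write down a 13.5 kcal/mol barrier in electronic energy above the separated molecules at ωB97X-D/def2-TZVP//B3LYP-D3(BJ)/def2-SVP in the gas phase. The other one comes out with an 11.3 kcal/mol barrier in electronic energy above the separated molecules at ωB97M-V/def2-TZVP//B3LYP-D3(BJ)/def2-SVP in the gas phase.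

Now the far end of the step, the product against the separated reactants. I keep the same order of levels. I begin with a reaction energy that comes to -51.6 kcal/mol in electronic energy between the separate, relaxed molecules of the two sides at B3LYP-D3(BJ)/def2-SVP in the gas phase. Then comes a reaction energy that comes to -43.8 kcal/mol in electronic energy between the separate, relaxed molecules of the two sides at B3LYP/def2-SVP//B3LYP-D3(BJ)/def2-SVP in the gas phase. Next I have a reaction energy that comes to -58.5 kcal/mol in electronic energy between the separate, relaxed molecules of the two sides at PBE0-D3(BJ)/def2-SVP//B3LYP-D3(BJ)/def2-SVP in the gas phase. The next entry is a reaction energy that comes to -50.3 kcal/mol in electronic energy between the separate, relaxed molecules of the two sides at M06-2X/6-311+G(d,p)//B3LYP-D3(BJ)/def2-SVP in the gas phase. I add a reaction energy that comes to -49.3 kcal/mol in electronic energy between the separate, relaxed molecules of the two sides at ωB97X-D/def2-TZVP//B3LYP-D3(BJ)/def2-SVP in the gas phase. That leaves a reaction energy that comes to -51.7 kcal/mol in electronic energy between the separate, relaxed molecules of the two sides at ωB97M-V/def2-TZVP//B3LYP-D3(BJ)/def2-SVP in the gas phase.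

Back to the saddle point, for the third question. I line each level up against the geometry's own, again in the same order. I begin with the shift on the shared basis set: set against B3LYP-D3(BJ)/def2-SVP, B3LYP/def2-SVP//B3LYP-D3(BJ)/def2-SVP raises the barrier, counted from the separated molecules, by 8.8 kcal/mol; both barriers are in electronic energy in the gas phase. The second level on that basis set comes next: set against B3LYP-D3(BJ)/def2-SVP, PBE0-D3(BJ)/def2-SVP//B3LYP-D3(BJ)/def2-SVP lowers the barrier, counted from the separated molecules, by 1.2 kcal/mol; both barriers are in electronic energy in the gas phase. Then I cross to the other basis sets: set against B3LYP-D3(BJ)/def2-SVP, M06-2X/6-311+G(d,p)//B3LYP-D3(BJ)/def2-SVP raises the barrier, counted from the separated molecules, by 4.9 kcal/mol; both barriers are in electronic energy in the gas phase. Two remain. For the first of them, set against B3LYP-D3(BJ)/def2-SVP, ωB97X-D/def2-TZVP//B3LYP-D3(BJ)/def2-SVP raises the barrier, counted from the separated molecules, by 7.7 kcal/mol; both barriers are in electronic energy in the gas phase. And to close, set against B3LYP-D3(BJ)/def2-SVP, ωB97M-V/def2-TZVP//B3LYP-D3(BJ)/def2-SVP raises the barrier, counted from the separated molecules, by 5.5 kcal/mol; both barriers are in electronic energy in the gas phase.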